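`O=[C:5]=[CH:6]F.CCC[CH:9]=[O:4]>>CCC[C@@H:9]1[C@H:6](F)[C:5](=O)[O:4]1`

`O=[C:5]=[CH:6]Cl.CCC[CH:9]=[O:4]>>CCC[C@@H:9]1[C@H:6](Cl)[C:5](=O)[O:4]1`

One class holds both reactions shown: taken from left to right as drawn, either one is a [2+2] cycloaddition of a ketene with a carbonyl compound to a beta-lactone.

Butanal stands on the left-hand side of both reactions, with C9 as its carbonyl carbon and O4 as its carbonyl oxygen. Beside it stands a ketene, in which C5 carries the ketene oxygen and C6 carries one hydrogen and a halogen atom. The right-hand side of each reaction holds a single molecule built around a four-membered ring. The atoms of that ring are C5, C6, C9 and O4, and C5 is now a lactone carbonyl carbon. Two bonds are new on the right-hand side: C6-C9 and C5-O4. C6-C5 drops to a single bond, and C9-O4 drops to a single bond. The one group that is changed is the halogen atom: fluorine in the fluoro member, chlorine in the chloro member. On both sides of each reaction it sits directly on C6, an atom whose bonds change, and in the ring C6 is bonded to both C5 and C9.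

Two reaction energies within 1.0 kcal/mol of each other are too close to call; otherwise the more negative one is named as the lower; neither the kind of energy nor the medium changes: each number is an electronic reaction energy in the gas phase; the same structures, those optimised at B3LYP-D3(BJ)/def2-SVP, are used at both levels; both reaction energies are defined alike: the difference between the separate, relaxed molecules of the two sides, with the left-hand side subtracted.

The fluoro member's reaction energy at B3LYP/def2-SVP amounts to -40.5 kcal/mol, the chloro member's to -32.2 kcal/mol; the fluoro member's reaction energy is the lower of the two, by 8.3 kcal/mol.

At B3LYP-D3(BJ)/def2-SVP, -44.5 kcal/mol is computed as the reaction energy of the fluoro member, -37.7 kcal/mol as that of the chloro member; the difference comes to 6.8 kcal/mol, and the lower value belongs to the fluoro member.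

The difference, the chloro member's reaction energy less the fluoro member's, is what a formal exchange would cost or give: the chloro member's reaction forwards together with the fluoro member's backwards.

The shifts from B3LYP/def2-SVP to B3LYP-D3(BJ)/def2-SVP are -4.0 kcal/mol (the fluoro member) and -5.5 kcal/mol (the chloro member); with its sign, the difference is +8.3 kcal/mol before and +6.8 kcal/mol after the change, 1.5 kcal/mol apart.

The count for this class covers 461 pairs built from 357 reactions: a reaction energy shifts by 5.4 kcal/mol in the median, a difference by 0.9 kcal/mol (sizes only); eight in ten differences change by 1.5 kcal/mol at most; of 396 pairs with a lower member at B3LYP/def2-SVP, that member is still the lower at B3LYP-D3(BJ)/def2-SVP in 379, the other one in none, and the call is too close in 17; this pair is part of that count.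

On a further pair from this class, the difference at B3LYP-D3(BJ)/def2-SVP can be put equal to the one at B3LYP/def2-SVP, a rule that is off by 1.5 kcal/mol or less eight times out of ten; the lower member stays the lower in 379 of 396 pairs that can be ranked; single reaction energies are shifted at least twice as much, 5.4 kcal/mol against 0.9 kcal/mol in the median; what is measured is the change of level, not the error of either level.

This pair's own difference changes by 1.5 kcal/mol between the two settings, within the rule's 1.5 kcal/mol; the fluoro member stays the lower member, at B3LYP/def2-SVP and at B3LYP-D3(BJ)/def2-SVP.

How often such an estimate holds was counted on some computed cases of the class; for further cases it may hold less often.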